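I start at the reactant end, with every bond still as drawn. One partner is `O[O-:1]`, two oxygens joined to each other, the formal negative charge on O1. The other is `C/C=C/[CH2:3][Br:7]`, a four-carbon chain with a double bond in the middle and a methylene end, C3, that carries Br7. On the product side I read `C/C=C/[CH2:3][O:1]O` and `[Br-:7]`. I compare the two sides atom by atom. The oxygen-oxygen bond is there on both sides. The double bond is there on both sides, with the same arrangement of its groups. The methyl end is untouched. So the whole event sits at C3. O1-C3 forms. C3-Br7 breaks. The negative charge starts on O1 and ends on Br7.

That leaves me with three questions. Where on the path does the transition state lie? Do the two bonds change together, or one after the other? How high is the climb?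

I need conventions before I touch any number. For how far a bond has come, bond orders are Wiberg bond orders in the IAO basis. For the energies, barriers are counted from the complex of the two partners; the geometries were optimised in that medium too; unless something else is named they are given in electronic energy, in a conductor-like polarizable continuum model of acetonitrile, at B3LYP-D3(BJ)/ma-def2-SVP (with p functions on hydrogen).

Now I walk the path from the reactant side. I pick a point on the climb and look at C3 from both sides, the oxygen on one and the bromine on the other. What are the two distances there, and what does the energy say? In the calculation, at 26% of the stretch of the path in which the bonds change the electronic energy at B3LYP-D3(BJ)/ma-def2-SVP (with p functions on hydrogen) in a conductor-like polarizable continuum model of acetonitrile is 2.4 kcal/mol above the complex of the two partners, with O1-C3 at 2.56 Å (bond order 0.12), C3-Br7 at 2.24 Å (0.67).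

I keep that in mind and ask where the top is. The computed path has its answer: the transition state lies at 29% of the stretch of the path in which the bonds change. How does that place read in terms of the bonds themselves? I take the verdict as computed: judged by how far the bond changes have come, the transition state is early.

The height comes next. The path's own top corresponds to a barrier of 2.5 kcal/mol in electronic energy above the complex of the two partners at B3LYP-D3(BJ)/ma-def2-SVP (with p functions on hydrogen) in a conductor-like polarizable continuum model of acetonitrile. I set a second value right beside it, taken on the same geometries: the single-point energies yield a barrier of 5.0 kcal/mol in electronic energy above the complex of the two partners at ωB97M-V/def2-TZVP//B3LYP-D3(BJ)/ma-def2-SVP (with p functions on hydrogen) in a conductor-like polarizable continuum model of acetonitrile.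

I move on past the top, toward the products. The thing to watch now is again the pair of contacts at C3. How much of a bond does the oxygen have, and what remains on the bromine side? On the product side of the path, at 76% of the stretch of the path in which the bonds change the electronic energy at B3LYP-D3(BJ)/ma-def2-SVP (with p functions on hydrogen) in a conductor-like polarizable continuum model of acetonitrile is 13.9 kcal/mol below the complex of the two partners, with O1-C3 at 1.87 Å (bond order 0.62), C3-Br7 at 2.80 Å (0.11).

One question is still open, the one on sequence. I have two bonds at one carbon, and I want the order of their changes stated for the whole path. The bond orders followed from end to end settle it: along the path O1-C3 lags behind C3-Br7.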